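On the board we have `[H]/[N:12]=[C:7](\C)C[CH:4]([C:5]#C)[NH2:3]>>[H]/[N:3]=[CH:4]/C[C:7](C)([C:5]#C)[NH2:12]`, the first reaction, and beside it `C[C-:6]=[N+:8]=[CH:10][N:11](C)[CH3:15]>>C[C:6](=[N:8]/[CH:10]=[N:11]\C)[CH3:15]`, the second reaction. Which barrier stands higher, that of the amino imine passing an ethynyl group and a hydrogen between the two ends of its chain, or that of the charged chain passing a methyl group from nitrogen to carbon, and how far apart do the two stand in electronic energy and in free energy?

Let us walk through the first reaction. We see a short open chain with an imine at one end and a primary amine at the other, and no ring anywhere in the drawing. C7 is the imine carbon: it bears a methyl group and a double bond to N12, and N12 carries one hydrogen. A methylene links C7 to C4. C4 bears the amino group on N3, one hydrogen of its own, and an ethynyl group joined through C5. H3 is one of the two hydrogens on N3.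

Now we follow the atoms. C4-C5 breaks and C7-C5 forms, and the ethynyl group stands on C7. N3-H3 breaks and N12-H3 forms, and that hydrogen stands on N12. C4-N3 rises to a double bond, and C7-N12 drops to a single bond. At the transition state the reacting atoms make up a ring of six atoms, running through C4, C5, C7, N12, H3 and N3. In the end drawing C7 bears four different groups: the methyl group, the amino group on N12, the ethynyl group and the methylene. C4 has become an imine carbon with its one hydrogen. The imine and the amine have traded ends of the chain, and the triple bond is there on both sides of the arrow.

Turn now to the second reaction. Here we have a chain of three heavy atoms, C6, N8 and C10, joined by two adjacent double bonds. C6 carries a formal minus charge and a methyl group, and N8 carries a formal plus charge. C10 has one hydrogen and the dimethylamino group on N11. C15 is one of the two methyl carbons on N11.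

Again we follow the atoms. C15-N11 breaks and C15-C6 forms, and that methyl group stands on C6. C10-N11 rises to a double bond, and C10-N8 drops to a single bond. The end drawing carries no formal charges: C6 bears two methyl groups and keeps its double bond to N8, and N11 is left with one methyl group.

Now we read the two drawings against each other. In each a carbon group leaves one atom for another, and in each a double bond changes place along the chain. Each molecule holds two nitrogens. The travelling group is an ethynyl group in one drawing and a methyl group in the other. It leaves a carbon in one and a nitrogen in the other, and it arrives at an imine carbon in one and at a charged carbon in the other. Formal charges stand in the starting drawing of the second reaction and in no other.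

Set next to each other, in the first reaction a hydrogen is among the atoms whose bonds form or break, in the second reaction none is; both start from one molecule and end as one; the two are paired because their electronic barriers lie within 5.0 kcal/mol, their heavy atoms within three, they share no molecule and are not of one class.

The hydrogens of the two starting molecules sit on carbon and on nitrogen in the first reaction, and on carbon alone in the second reaction.

All barriers here stand at ωB97M-V/def2-TZVP on geometries from B3LYP-D3(BJ)/def2-SVP in the gas phase; each barrier is counted from the minimum at the reactant end of the path. Temperature 298.15 K; zero-point and thermal terms from a frequency calculation at B3LYP-D3(BJ)/def2-SVP.

From electronic energy to free energy, the first reaction's barrier in kcal/mol reads 61.3 (electronic energy), 57.8 (zero-point energy added), 57.7 (enthalpy), 58.2 (free energy, harmonic, 1 atm), 57.9 (free energy, low modes after Grimme, 1 M).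

From electronic energy to free energy, the second reaction's barrier in kcal/mol reads 64.8 (electronic energy), 62.5 (zero-point energy added), 62.2 (enthalpy), 62.7 (free energy, harmonic, 1 atm), 62.9 (free energy, low modes after Grimme, 1 M).

From 1 atm to 1 M neither free-energy barrier moves: in each reaction one species becomes one saddle point. The low modes' treatment after Grimme moves the first reaction's barrier by -0.3 and the second's by +0.2 kcal/mol in the last step, apart from the standard state.

The second reaction's barrier is the higher in both: by 3.5 kcal/mol in electronic energy and by 5.0 kcal/mol in free energy (low modes after Grimme, 1 M), a gap wider by 1.5 kcal/mol. Zero-point energy changes the first reaction's barrier less the second's by -1.2, the step to enthalpy by +0.2, the step to free energy by 0.0 and the last step by -0.5 kcal/mol; a plus raises the first reaction's barrier against the second's. No other step moves the gap as far as zero-point energy does; that step leads in 74 of every 100 pairs of this kind (a hydrogen at the changing bonds in one reaction alone; both from one molecule to one) chosen as this one is, computed alike, in which one step leads at all. Adding zero-point energy moves the first reaction's barrier by -3.5 and the second reaction's by -2.3 kcal/mol: the first reaction's step is the lower.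

Back at the drawing of the amino imine, the bond N3-H3 sits in the amino group on C4, with one methylene between C4 and the imine carbon C7.

The drawings show ten bonds to hydrogen at the start of the first reaction and ten at the start of the second. Above 2,500 cm-1 the first reaction has ten modes in the reactant and nine at the saddle point, the second ten and ten; in both the first count equals the number of bonds to hydrogen atoms; in the first reaction one bond to hydrogen breaks, N3-H3, and one such mode is missing at the saddle point; in the second reaction none breaks and none is missing. The first reaction's zero-point step has -4.6 from the modes above 2,500 cm-1 and +1.1 kcal/mol from all other modes together, the second's +0.5 and -2.8 kcal/mol: the part of the modes above 2,500 cm-1 is the lower in the first reaction.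

In this pair, as in 79 of 100 of its kind, the lower zero-point step is that of the reaction with a hydrogen among the atoms whose bonds form or break; here every pair of the kind is counted, whichever step leads, and only the two zero-point steps are compared. The modes above 2,500 cm-1 are the stretches of the bonds to hydrogen; in the first reaction the hydrogen whose bond breaks has no such stretch at the saddle point, and that stretch's zero-point energy comes off the barrier; of the gap of 5.1 kcal/mol that the modes above 2,500 cm-1 put between the two zero-point steps, all other modes together close 3.9 kcal/mol again.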